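`N[C:6]1(N)[NH:9][CH2:8][CH2:3]1`

Student: What happens to the bonds of this small ring, what sits on its atoms, and what margin do I keep on the barrier of a further step like it?

Tutor: The bonds change in a four-membered ring of one nitrogen and three carbons, C6, N9, C8 and C3, and the reaction as drawn is `N[C:6]1(N)[NH:9][CH2:8][CH2:3]1>>N[C:6](N)=[NH:9].[CH2:8]=[CH2:3]`. A carbon-carbon bond breaks, a carbon-nitrogen bond breaks, a carbon-carbon single bond becomes a double bond and a carbon-nitrogen single bond becomes a double bond: this pattern the step shares with the other members of its class, steps that start from one molecule, all from two public data sets, all recomputed at one level. Membership goes by the changing bonds and by which of them share an atom, not by what else the molecule bears; the largest member has 9 non-hydrogen atoms.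

The reactant, `N[C:6]1(N)[NH:9][CH2:8][CH2:3]1`, is a saturated ring with no charge. C6 is the ring carbon bonded to both N9 and C3, and it bears two amino groups outside the ring and no hydrogen. N9 is the ring nitrogen, bonded to C6 and C8, and it bears one hydrogen. C8 and C3 are methylene carbons, each with two hydrogens, and they are bonded to each other. One molecule gives two in this step. C6-C3 breaks and C8-N9 breaks, and these two bonds share no atom. C3-C8 rises to a double bond, and C6-N9 rises to a double bond. At the saddle point the reacting atoms form a ring of four atoms. The new molecules are ethene, `[CH2:8]=[CH2:3]`, with its two methylene carbons joined by the new double bond, and guanidine, `N[C:6](N)=[NH:9]`, in which C6 now bears a doubly bonded N9 with its one hydrogen beside the two amino groups.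

In this class one molecule passes through the saddle point; its barriers here are measured from the minimum at the reactant end of the path, at B3LYP-D3(BJ)/def2-SVP, on that level's own geometries and harmonic frequencies, the gas ideal at 1 atm, 298.15 K. From electronic to Gibbs free energy a barrier adds three changes: zero-point energy, thermal enthalpy, and entropy times minus the temperature. -4.4 kcal/mol: that is the correction of this step, whose barrier is 49.4 kcal/mol in electronic energy and 45.0 kcal/mol in free energy. By itself the entropy term is -1.5 kcal/mol: on one molecule's way to the saddle point, translation and nearly all rotation stay as they were. Four in five of 77 counted steps of the class show a correction from -4.7 kcal/mol to -2.2 kcal/mol, median -3.5 kcal/mol; this step's correction lies inside that range. With 3.5 kcal/mol taken off, the electronic barrier met the barrier in free energy within 1.3 kcal/mol in at least four of five counted steps; the same serves for a further step of the class. 49.4 kcal/mol less 3.5 kcal/mol leaves 45.9 kcal/mol; computed: 45.0 kcal/mol; the gap, 0.9 kcal/mol, lies inside the margin.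

How often such an estimate holds was counted on some computed cases of the class; for further cases it may hold less often.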